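In the open-chain reactant `C/[C:5](N)=[C:6](\C)C[C:1](N)=[O:4]`, a carbon-carbon double bond and an amide group are separated by one methylene group: C5 bears a methyl group and an amino group, C6 bears a methyl group and the methylene group, and this methylene group links C6 to C1, the carbonyl carbon, which bears an amino group and the doubly bonded oxygen O4. The step, drawn with its labels, is `C/[C:5](N)=[C:6](\C)C[C:1](N)=[O:4]>>C[C:5]1(N)[O:4][C:1]2(N)C[C:6]21C`. This step is classed by the bonds that change in it: a carbon-carbon bond forms, a carbon-oxygen bond forms, a carbon-carbon double bond becomes a single bond and a carbon-oxygen double bond becomes a single bond; the other members are steps that start from one molecule, taken from a public data set and computed anew, that share this pattern. The class takes in which changing bonds share an atom and leaves out all else in a structure; in size the members go up to 9 non-hydrogen atoms. Each of the two new bonds joins an atom of the carbon-carbon double bond to an atom of the carbon-oxygen double bond. C1-C6 forms between the carbonyl carbon and the alkene carbon that carries the methylene group. C5-O4 forms between the carbonyl oxygen and the alkene carbon that carries the amino group. C5-C6 drops to a single bond, and C1-O4 drops to a single bond. The product `C[C:5]1(N)[O:4][C:1]2(N)C[C:6]12C` is a bicyclic ether, in which a four-membered ring of C1, O4, C5 and C6 shares the new C1-C6 bond with a three-membered ring completed by the methylene carbon. C1 and C5 each now bear an amino group and the ring oxygen O4, and C6 has four carbon neighbours. The geometries come from B3LYP-D3(BJ)/def2-SVP; the barriers, electronic energies in the gas phase, count from the minimum at the reactant end of the path. 67.0 kcal/mol at M06-2X/def2-TZVP, 65.7 kcal/mol at ωB97M-V/def2-TZVP: this step's barrier moves by -1.3 kcal/mol between the two. Of its class 118 steps are computed alike: for them that move has a median of -1.8 kcal/mol, and eight of ten lie between -2.7 kcal/mol and -0.7 kcal/mol: this step lies inside that span. For a next step computed alike expect the barrier at ωB97M-V/def2-TZVP within 1.1 kcal/mol of its barrier at M06-2X/def2-TZVP plus the class's median: the sum lay that near in eight of ten or more of the steps counted. For this step the sum of 67.0 kcal/mol and the median is 65.2 kcal/mol; the barrier at ωB97M-V/def2-TZVP is 65.7 kcal/mol, 0.5 kcal/mol away, within the allowance; without the median the distance is 1.3 kcal/mol. The 118 steps counted include this step.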